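What has to be made and what has to be broken in `C/[N:7]=[CH:4]/[CH:1]=[C:2](/C1CCCC1)[CH3:9]>>C[NH:7]/[CH:4]=[CH:1]\[C:2](C1CCCC1)=[CH2:9]`?

The bond H9-N7 has to be made, and the bond H9-C9 has to be broken. As drawn, from left to right, this step is a [1,5] sigmatropic shift of hydrogen from a methyl group, cis to the imine carbon and facing the lone pair of nitrogen, to the nitrogen of a 1-azadiene, giving a dienamine. In the reactant, `C/[N:7]=[CH:4]/[CH:1]=[C:2](\[CH3:9])C1CCCC1`, the chain N7, C4, C1, C2 carries two double bonds, one between N7 and C4 and one between C1 and C2, with the single bond C1-C4 joining them. N7 bears a methyl group, drawn trans to C1 across its double bond with C4. C4 and C1 carry one hydrogen each. C2 bears a cyclopentyl group and the methyl carbon C9, whose three hydrogens include H9. H9 passes from C9 to N7. C9-C2 rises to a double bond, and C1-C4 rises to a double bond. C2-C1 drops to a single bond, and C4-N7 drops to a single bond. In the product, `[CH2:9]=[C:2](/[CH:1]=[CH:4]\[NH:7]C)C1CCCC1`, N7 bears the former H9, its methyl group and C4, with a single bond to each. C9 is now a methylene end with two hydrogens, doubly bonded to C2. Across the C1-C4 double bond, N7 and C2 are drawn cis.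

Each reaction energy is taken between the reactant and the product, each at its lowest located minimum; the comparison is of electronic energies in the gas phase; the two levels differ in how the energy is computed, not in the structures: the geometries are those of B3LYP-D3(BJ)/def2-SVP. This step's reaction energy is 3.8 kcal/mol at M06-2X/def2-TZVP and 4.7 kcal/mol at ωB97M-V/def2-TZVP: the reaction energy shifts by +0.9 kcal/mol. Over 193 counted steps of this class, shifts run from +0.6 kcal/mol to +1.5 kcal/mol in eight cases of ten, with a median of +1.1 kcal/mol; among those counted, this step lies inside that span. For a further step in this class, the reaction energy at ωB97M-V/def2-TZVP is estimated as the one at M06-2X/def2-TZVP plus 1.1 kcal/mol, usually to within 0.5 kcal/mol, as far as that span reaches from the median; what the margin covers is the shift's spread among the counted steps, not the error of either level. Applied to this step, the rule turns 3.8 kcal/mol into 4.9 kcal/mol (plus 1.1 kcal/mol), against 4.7 kcal/mol at ωB97M-V/def2-TZVP, 0.2 kcal/mol away, inside the margin; taken over unchanged, the value at M06-2X/def2-TZVP would lie 0.9 kcal/mol from the one at ωB97M-V/def2-TZVP.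

How often such an estimate holds was counted on some computed cases of the class; for further cases it may hold less often.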